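In `c1coc(/[CH:3]=[CH:4]/[CH:1]=[CH:5]\[CH:7]=[CH2:2])n1>>c1coc([C@H:3]2[CH2:2][CH:7]=[CH:5][CH:1]=[CH:4]2)n1`, the bond that has to form is C2-C3, and no bond has to break.

The step drawn here, read from left to right, is a 6 pi electrocyclic ring closure.

What else changes among the labelled atoms? C4-C3, C5-C1 and C2-C7 each drop to a single bond. C1-C4 and C7-C5 each rise to a double bond. These five changes of order run along the carbon chain, and the oxazole ring carries no changed bond.

What is the reactant? It is an open chain of six carbon atoms, in the order C3, C4, C1, C5, C7, C2, with three double bonds in alternation: between C3 and C4, between C1 and C5, and between C7 and C2. The double bond between C1 and C5 is drawn cis, with C4 and C7 on the same side of it. The double bond between C3 and C4 is drawn trans, with the oxazole ring and C1 on opposite sides.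

What sits at the atoms that join? C2 is a methylene end with two hydrogens. C3 bears one hydrogen and the oxazole ring, attached through the ring carbon that lies between its oxygen and its nitrogen. C4, C1, C5 and C7 carry one hydrogen each and no other group.

What is new in the product? It holds a carbocycle of six atoms, a cyclohexadiene closed by C2-C3. C3 now bears its hydrogen, the oxazole ring, C2 and C4, and it is drawn as a stereocentre of one configuration. C2 is now a ring methylene.

Geometries from B3LYP-D3(BJ)/def2-SVP; on them electronic energies in the gas phase, barriers from the reactant at its lowest located minimum. 29.0 kcal/mol at B3LYP-D3(BJ)/def2-SVP, 30.2 kcal/mol at ωB97M-V/def2-TZVP: this step's barrier moves by +1.2 kcal/mol between the two. That move has a median of +1.8 kcal/mol in its class (171 steps computed alike) and runs from +1.0 kcal/mol to +3.1 kcal/mol in eight of ten: this step lies inside that span. A next step of this class computed alike: its barrier at B3LYP-D3(BJ)/def2-SVP plus the class's median, give or take 1.3 kcal/mol, is what to expect at ωB97M-V/def2-TZVP: it held in eight of ten or more of these steps. On this step itself 29.0 kcal/mol with the median added gives 30.8 kcal/mol, 0.6 kcal/mol from the 30.2 kcal/mol at ωB97M-V/def2-TZVP: within that allowance.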